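`CNC(=O)[C@H:6]([CH3:9])[N+:3](C)(C)[O-:8]`

Start with the drawing: C6 carries an amide group, the methyl carbon C9 and a positively charged nitrogen N3, which also bears two methyl groups and the negatively charged oxygen O8: `CNC(=O)[C@H:6]([CH3:9])[N+:3](C)(C)[O-:8]>>CNC(=O)[CH:6]=[CH2:9].C[N:3](C)[OH:8]`. H9 is one of the three hydrogens on C9. As drawn, from left to right, this step is a Cope elimination. H9-O8 forms, H9-C9 breaks, C6-N3 breaks, and C9-C6 rises to a double bond. The saddle point in the calculation is the one with the amide carbonyl group s-trans to the forming C9-C6 double bond.

The forecaster reasoned that the amide group on C6 would conjugate with the new double bond and make C6-N3 easier to break. It reasoned that negative charge gathering on C6 should spread into the carbonyl and bring the barrier below that of a plain amine oxide. The forecaster judged that a reactant with separated charges would already be high in energy. It thought the new oxygen-hydrogen bond and the conjugated double bond would offset the lost carbon-nitrogen bond. The forecaster concluded that the reaction should release energy overall.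

One saddle point can carry several correct barriers. For this step, barriers are counted from the reactant at its lowest located minimum; unless something else is named they are given in electronic energy, in the gas phase, at ωB97M-V/def2-TZVP//B3LYP-D3(BJ)/def2-SVP. The calculation arrives at a 31.6 kcal/mol barrier in electronic energy above the reactant at its lowest located minimum at ωB97M-V/def2-TZVP//B3LYP-D3(BJ)/def2-SVP in the gas phase. On the height of the climb, the blind forecast of 24.0 kcal/mol for the barrier in electronic energy above the reactant at its lowest located minimum at ωB97M-V/def2-TZVP//B3LYP-D3(BJ)/def2-SVP in the gas phase lies 7.6 kcal/mol under the calculated value.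

Now keep the same structures and score them by other methods. Side by side, the barrier in electronic energy above the reactant at its lowest located minimum in the gas phase, always with the saddle point and the minima on both sides as optimised at B3LYP-D3(BJ)/def2-SVP, comes to 22.5 kcal/mol at B3LYP-D3(BJ)/def2-SVP, 26.5 kcal/mol at B3LYP-D3(BJ)/6-31G(d), 31.7 kcal/mol at M06-2X/def2-TZVP, 26.3 kcal/mol at PBE0-D3(BJ)/def2-TZVP and 31.6 kcal/mol at ωB97M-V/def2-TZVP. Taken one at a time, going from B3LYP-D3(BJ)/def2-SVP to B3LYP-D3(BJ)/6-31G(d)//B3LYP-D3(BJ)/def2-SVP, in electronic energy in the gas phase, raises the barrier, counted from the reactant at its lowest located minimum, by 4.0 kcal/mol. Next, going from B3LYP-D3(BJ)/def2-SVP to PBE0-D3(BJ)/def2-TZVP//B3LYP-D3(BJ)/def2-SVP, in electronic energy in the gas phase, raises the barrier, counted from the reactant at its lowest located minimum, by 3.8 kcal/mol. Finally, going from B3LYP-D3(BJ)/def2-SVP to M06-2X/def2-TZVP//B3LYP-D3(BJ)/def2-SVP, in electronic energy in the gas phase, raises the barrier, counted from the reactant at its lowest located minimum, by 9.3 kcal/mol.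

That leaves the question of where the step leads, and here too there is more than one figure to quote. The path itself comes out with a reaction energy of 1.0 kcal/mol in electronic energy between the minima at the two ends of the path at ωB97M-V/def2-TZVP//B3LYP-D3(BJ)/def2-SVP in the gas phase. Beside it stands a reaction energy of -1.7 kcal/mol in electronic energy between the minima at the two ends of the path at B3LYP-D3(BJ)/def2-SVP in the gas phase. A third figure is a reaction energy of 13.8 kcal/mol in electronic energy between the separate, relaxed molecules of the two sides at ωB97M-V/def2-TZVP//B3LYP-D3(BJ)/def2-SVP in the gas phase. On the energy of the whole reaction, the blind forecast of -10.0 kcal/mol for the reaction energy in electronic energy between the separate, relaxed molecules of the two sides at ωB97M-V/def2-TZVP//B3LYP-D3(BJ)/def2-SVP in the gas phase lies 23.8 kcal/mol under the calculated value.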